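Look at the board and read off which groups sit on or next to the reacting atoms: `O=c1o[cH:4][cH:8][cH:2][c:3]1C(F)(F)F.O=[N+]([O-])c1ccc([C:1]#[CH:5])cc1>>O=C1O[C@H:4]2[CH:8]=[CH:2][C@:3]1(C(F)(F)F)[C:1](c1ccc([N+](=O)[O-])cc1)=[CH:5]2`. As drawn, from left to right, this step is a Diels-Alder reaction of a 2-pyrone with an alkyne. What does the pyrone carry? Its six-membered ring holds one oxygen and one carbonyl carbon, and the remaining four ring atoms are carbons, C3, C2, C8 and C4 in a row. C3 bears the trifluoromethyl group and is bonded to the carbonyl carbon. C4 bears a hydrogen and is bonded to the ring oxygen. C2 and C8, between them, each bear a hydrogen. And the alkyne? C1 bears a benzene ring with a nitro group para to the alkyne, while C5 is the terminal carbon with its one hydrogen. Which bonds must change? Two bonds form, C3-C1 and C4-C5, and you see that each joins an end of the four-carbon stretch of the pyrone to an alkyne carbon. In the pyrone, written with alternating bonds, C3-C2 and C8-C4 are double; each drops to a single bond, and C2-C8 rises to a double bond. C1-C5, a triple bond in the alkyne, is a double bond in the product. What have you got at the end? A bicyclic product: C3 and C4 are the bridgeheads, linked by three bridges of two atoms each, namely C2 and C8, C1 and C5, and the carbonyl carbon with the ring oxygen. One level serves throughout, B3LYP-D3(BJ)/def2-SVP, and the energies are electronic; barriers are heights above the separated molecules; the structures are the gas-phase ones throughout, and a solvent model is laid on them in single-point calculations. In the gas phase this step's barrier is 15.3 kcal/mol; in a conductor-like polarizable continuum model of acetonitrile it is 15.5 kcal/mol, and the shift is +0.2 kcal/mol. Taking the 389 counted steps of the class together, this change of medium moves the barrier by +1.3 kcal/mol in the median; +0.4 kcal/mol to +2.2 kcal/mol covers eight of ten steps; this step belongs to those counted and lies below that span. Turning to a further step of this class, its barrier in the gas phase plus 1.3 kcal/mol stands for the one in the conductor-like model of acetonitrile, the margin being 0.9 kcal/mol (so far does the span reach from its median); no error of a continuum model is in that margin, only the spread of the shift; with 0.9 kcal/mol of margin on 1.3 kcal/mol, eight cases of ten share the sign of the shift, while its size runs from +0.4 kcal/mol to +2.2 kcal/mol. With this step's own numbers the rule reads 15.3 kcal/mol plus 1.3 kcal/mol, or 16.6 kcal/mol; in the conductor-like model of acetonitrile the calculation finds 15.5 kcal/mol, so that 1.1 kcal/mol lies between the two, outside the margin; had nothing been added, only 0.2 kcal/mol would lie between the two: this step is served better without the rule. With the geometries unchanged, a better level, ωB97M-V/def2-TZVP, gives this step a gas-phase barrier of 23.6 kcal/mol.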